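`COC(=O)OC(C)(C)[C:5]#[CH:9].C1CO[BH:7]O1`

Carbon C5 of `COC(=O)OC(C)(C)[C:5]#[CH:9]` is the inner end of a carbon-carbon triple bond, and its other neighbour is a carbon that bears two methyl groups and an oxygen of a methyl carbonate group. C9, the outer end of the triple bond, bears one hydrogen. Boron B7 of `C1CO[BH:7]O1` bears the hydrogen H7 and two oxygens. Two molecules on the left give the single molecule `COC(=O)OC(C)(C)[C:5](=[CH2:9])[B:7]1OCCO1` on the right. The step drawn here, read from left to right, is a hydroboration of an alkyne by a free monomeric borane, boron and hydrogen adding to one side over four centres.

The two oxygens on B7 are linked by a bridge of two methylene groups, and this bridge closes a five-membered ring with B7. The oxygen on the carbon next to C5 leads to a carbonyl carbon, which also bears a methoxy group. On the product side, C5-B7 is a new bond, joining the ring boron to the inner alkyne carbon. C9-H7 is also a new bond, and it places H7 on the outer carbon. B7-H7 is gone, and boron now bears C5 in place of H7. C5-C9, a triple bond in the alkyne, is a double bond in the product. C9 is now a methylene end with two hydrogens, its original one and the former H7. C5 has three neighbours in the product: B7, C9 and the carbon with the two methyl groups. The boron ring and the carbonate-bearing carbon are therefore both attached to C5, on the same alkene carbon.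

A reaction energy is the difference between the separate, relaxed molecules of the two sides; all energies are electronic energies in the gas phase; the geometries come from B3LYP-D3(BJ)/def2-SVP and stay the same at both levels. At B3LYP/def2-SVP this step's reaction energy is -47.3 kcal/mol; at B3LYP-D3(BJ)/def2-SVP it is -55.2 kcal/mol: a shift of -7.9 kcal/mol. Over 155 counted steps of this class, the median shift is -5.3 kcal/mol and eight of ten fall between -7.7 kcal/mol and -4.1 kcal/mol; this step, one of those counted, lies under that span. Given a further step of the class, take 5.3 kcal/mol off the value at B3LYP/def2-SVP, and the result estimates that step's reaction energy at B3LYP-D3(BJ)/def2-SVP, give or take 2.4 kcal/mol, that span's farthest reach from its median; the margin is on the shift between the two levels alone, not on how accurate either level is. Applied to this step, the rule turns -47.3 kcal/mol into -52.6 kcal/mol (less 5.3 kcal/mol), against -55.2 kcal/mol at B3LYP-D3(BJ)/def2-SVP; the difference, 2.6 kcal/mol, is outside the margin; taken over unchanged, the value at B3LYP/def2-SVP would lie 7.9 kcal/mol from the one at B3LYP-D3(BJ)/def2-SVP.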